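In `O=[c:1]1[o:7][c:4](-c2cccc(C3CCCC3)c2)[n:2][s:8]1>>O=[C:1]=[O:7].c1cc(C2CCCC2)cc([C:4]#[N+:2][S-:8])c1` the bonds to break are C4-O7 and S8-C1, and no bond is made between atoms that were unbonded. The step drawn here, read from left to right, is a loss of carbon dioxide from a 1,3,4-oxathiazol-2-one to a nitrile sulfide.

The reactant is a five-membered ring with two carbons, one nitrogen, one oxygen and one sulfur in it. Going round, C1 is joined to O7, O7 to C4, C4 to N2, N2 to S8, and S8 back to C1. C1 is the carbonyl carbon: it carries an oxygen outside the ring, and that oxygen stays on it as a double-bonded oxygen. C4 is the ring carbon with the substituent, a phenyl group that has a cyclopentyl group meta to the point of attachment. No bond in that substituent changes, and it stays on C4. N2 and S8 carry nothing beyond their ring neighbours, and the reactant as drawn has no formal charges.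

Now the changes. C4-O7 breaks, which opens the ring between O7 and the carbon with the substituent. S8-C1 breaks as well, which takes the carbonyl carbon off the sulfur. The ring is now two separate molecules. C1 goes off with both oxygens: C1-O7 rises to a double bond, and C1 bears two double bonds in carbon dioxide. In the other molecule C4-N2 is drawn as a triple bond, and the chain runs from the substituted phenyl group through C4 and N2 to a terminal S8, with a formal plus charge on N2 and a formal minus charge on S8.

Barriers from the reactant at its lowest located minimum, in electronic energy, in the gas phase, on geometries optimised at B3LYP-D3(BJ)/def2-SVP. At B3LYP-D3(BJ)/def2-SVP this step's barrier is 33.5 kcal/mol, at ωB97M-V/def2-TZVP 41.0 kcal/mol: a move by +7.5 kcal/mol. In its class, 97 steps computed alike, the same change comes to +7.5 kcal/mol in the median and to between +6.5 kcal/mol and +8.0 kcal/mol in eight of ten: this step lies inside that span. What to allow for on a next step of this class computed alike: 1.0 kcal/mol around the barrier at B3LYP-D3(BJ)/def2-SVP with the class's median added, as in eight of ten or more of these steps. Held against this step: the sum, 41.0 kcal/mol, lies 0.0 kcal/mol from the barrier at ωB97M-V/def2-TZVP, 41.0 kcal/mol: inside the allowance.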